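Bonds to account for in `Cc1ccc([C@@H:6]2[CH2:9][C:8](=O)[CH2:1]2)cc1>>Cc1ccc([CH:6]=[CH2:1])cc1.O=[C:8]=[CH2:9]`: C9-C6 and C1-C8. The step drawn here, read from left to right, is a [2+2] cycloreversion of a cyclobutanone to a ketene and an alkene. The reactant `Cc1ccc([CH:6]2[CH2:9][C:8](=O)[CH2:1]2)cc1` is the cyclobutanone: a four-membered carbon ring with a ketone in it and an aryl substituent across the ring from the ketone carbon. On the other side of the arrow stand two molecules: the alkene `[CH2:1]=[CH:6]c1ccc(C)cc1` and the ketene `[CH2:9]=[C:8]=O`. Now the atoms by label. C8 is the ketone carbon and bears the oxygen. C6 bears the para-methylphenyl group and one hydrogen. C1 and C9 are the ring methylene carbons, with two hydrogens each. C9-C6 breaks and C1-C8 is lost, and the ring opens into two fragments, one holding C6 and C1, the other holding C8 and C9. Neither product has a bond between two atoms that were unbonded in the reactant; what is new on the product side is two double bonds along existing connections. C6-C1 rises to a double bond, which makes the vinyl group of the alkene, with C1 as its terminal methylene. C9-C8 rises to a double bond as well, with C9 as the terminal methylene of the ketene and C8 as its middle carbon, double-bonded to both C9 and the oxygen. In this class one molecule becomes two; both reaction energies are taken between the separate, relaxed molecules of the two sides, the reactant side's energy being taken off the product side's; the geometries, the harmonic frequencies and the energies all come from one level, B3LYP-D3(BJ)/def2-SVP in the gas phase. The electronic reaction energy of this step, 23.7 kcal/mol, becomes 19.2 kcal/mol with zero-point energy: the correction amounts to -4.5 kcal/mol. Splitting one molecule into two turns some vibrations into free motion; each vibration holds zero-point energy even at absolute zero, and the product side carries less of that energy. For the 8,144 computed steps of whatever class in which one molecule becomes two, the largest with 24 non-hydrogen atoms, the median correction is -3.8 kcal/mol, four in five from -5.0 kcal/mol to -2.4 kcal/mol; for any such step of a class not counted here: take 3.8 kcal/mol off its electronic reaction energy; margin 1.4 kcal/mol. The 53 steps counted for this class have their median correction at -4.6 kcal/mol, and four in five of the corrections lie between -5.0 kcal/mol and -4.4 kcal/mol; this step's own correction lies inside that range. The class's rule gives a further step's reaction energy with zero-point energy as its electronic reaction energy less 4.6 kcal/mol, give or take 0.4 kcal/mol, as far as that range reaches from the median; what the margin covers is the correction's spread, not the error of a reaction energy. Worked on this step, the rule by the count of molecules gives 19.9 kcal/mol; computed: 19.2 kcal/mol; 0.7 kcal/mol apart, inside the count's margin of 1.4 kcal/mol. The class's rule, worked likewise: 23.7 kcal/mol less 4.6 kcal/mol gives 19.1 kcal/mol, 0.1 kcal/mol from the computed 19.2 kcal/mol, inside the class's margin of 0.4 kcal/mol; on this step the class's rule is the closer of the two.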